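Look at the groups in `C[Si](C)(C)/[CH:8]=[CH:5]/[CH:1]=[CH2:7].N#C[C:9]#[CH:4]>>C[Si](C)(C)[C@@H:8]1[CH:5]=[CH:1][CH2:7][CH:4]=[C:9]1C#N`. A trimethylsilyl group sits on C8, one end of the chain C8, C5, C1, C7. The other end, C7, is a bare methylene. In the smaller molecule a cyano group sits on C9, and its neighbour C4 carries one hydrogen.

The step drawn here, read from left to right, is a Diels-Alder reaction with an alkyne as the dienophile.

Which bonds must change? Two bonds form, C7-C4 and C8-C9, and a ring of six atoms closes. C1-C5 rises to a double bond, while C7-C1 and C5-C8 drop to single bonds. C4-C9 is drawn triple on the left and double on the right.

What should that cost? The forecaster reasoned that the cyano group would lower the empty orbital of the alkyne. It reasoned that the silyl group would raise the filled orbital of the diene. The forecaster judged that pairing reasonably matched. The forecaster assumed that the diene would have to rotate into a shape able to close the ring. An alkyne was thought to be a less reactive partner than an alkene. The forecaster expected the silyl group to hinder the partner of C8.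

How much energy should the step release? The forecaster argued that two pi bonds would be exchanged for two sigma bonds. It judged the extra pi bond of the alkyne an especially favourable part of that exchange.

How high is the barrier, then? For the numbers that come now, here the level is ωB97M-V/def2-TZVP//B3LYP-D3(BJ)/def2-SVP in the gas phase, energies are told in electronic energy and a barrier is measured from the separated molecules, save where something else is named. At the saddle point the reacting atoms form a ring of six atoms. The climb there amounts to a barrier of 19.4 kcal/mol above the separated molecules, in electronic energy at ωB97M-V/def2-TZVP//B3LYP-D3(BJ)/def2-SVP in the gas phase. The blind forecast of 20.0 kcal/mol for the barrier in electronic energy above the separated molecules at ωB97M-V/def2-TZVP//B3LYP-D3(BJ)/def2-SVP in the gas phase was 0.6 kcal/mol too high, which counts as a hit.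

Does the count change with its starting point? The other zero gives a barrier of 20.1 kcal/mol above the complex of the two partners, in electronic energy at ωB97M-V/def2-TZVP//B3LYP-D3(BJ)/def2-SVP in the gas phase. How far apart do the two zeros lie at the level of the geometries? Counted from the complex of the two partners the barrier in electronic energy at B3LYP-D3(BJ)/def2-SVP in the gas phase is 2.5 kcal/mol higher than counted from the separated molecules. One caution: in a basis of this size each partner borrows the other's basis functions once the two are close, which lowers the complex and the transition state by a few kcal/mol against the separated molecules (basis-set superposition).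

What do other levels make of the same geometries? With the saddle point and the minima on both sides kept as optimised at B3LYP-D3(BJ)/def2-SVP, the barrier in electronic energy above the separated molecules in the gas phase comes to 11.2 kcal/mol at B3LYP-D3(BJ)/def2-SVP, 9.9 kcal/mol at PBE0-D3(BJ)/def2-SVP, 12.4 kcal/mol at PBE0-D3(BJ)/def2-TZVP, 16.1 kcal/mol at ωB97X-D/def2-SVP and 19.4 kcal/mol at ωB97M-V/def2-TZVP. Measured from the level of the geometries, from B3LYP-D3(BJ)/def2-SVP to PBE0-D3(BJ)/def2-SVP//B3LYP-D3(BJ)/def2-SVP the barrier, counted from the separated molecules, falls by 1.3 kcal/mol; both barriers are in electronic energy in the gas phase. Next, from B3LYP-D3(BJ)/def2-SVP to PBE0-D3(BJ)/def2-TZVP//B3LYP-D3(BJ)/def2-SVP the barrier, counted from the separated molecules, rises by 1.2 kcal/mol; both barriers are in electronic energy in the gas phase. Finally, from B3LYP-D3(BJ)/def2-SVP to ωB97X-D/def2-SVP//B3LYP-D3(BJ)/def2-SVP the barrier, counted from the separated molecules, rises by 4.9 kcal/mol; both barriers are in electronic energy in the gas phase.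

What does a surrounding medium do to the barrier? Going from the gas phase to a conductor-like polarizable continuum model of acetonitrile at B3LYP-D3(BJ)/def2-SVP, in electronic energy, moves the barrier, counted from the separated molecules, by 0.1 kcal/mol: the two values count as about the same. With the second model of that solvent, going from the gas phase to the SMD (solvation model based on density) continuum model of acetonitrile at B3LYP-D3(BJ)/def2-SVP, in electronic energy, moves the barrier, counted from the separated molecules, by 0.9 kcal/mol: the two values count as about the same. Moving on to a second solvent, going from the gas phase to a conductor-like polarizable continuum model of toluene at B3LYP-D3(BJ)/def2-SVP, in electronic energy, moves the barrier, counted from the separated molecules, by 0.1 kcal/mol: the two values count as about the same. With its other model, going from the gas phase to the SMD (solvation model based on density) continuum model of toluene at B3LYP-D3(BJ)/def2-SVP, in electronic energy, moves the barrier, counted from the separated molecules, by 0.2 kcal/mol: the two values count as about the same.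

Where does the step lead? The step has a reaction energy that comes to -69.0 kcal/mol between the separate, relaxed molecules of the two sides, in electronic energy at ωB97M-V/def2-TZVP//B3LYP-D3(BJ)/def2-SVP in the gas phase. The blind forecast of -48.0 kcal/mol for the reaction energy in electronic energy between the separate, relaxed molecules of the two sides at ωB97M-V/def2-TZVP//B3LYP-D3(BJ)/def2-SVP in the gas phase was 21.0 kcal/mol too high. The path has a reaction energy that comes to -68.2 kcal/mol between the minima at the two ends of the path, in electronic energy at ωB97M-V/def2-TZVP//B3LYP-D3(BJ)/def2-SVP in the gas phase. The same path shows a reaction energy that comes to -67.0 kcal/mol between the minima at the two ends of the path, in electronic energy at B3LYP-D3(BJ)/def2-SVP in the gas phase.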